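Which bonds change between which atoms in this step, and what barrier comes with it?

In `c1cncc([S@@:5]([S:9][CH3:3])=[O:6])c1>>[CH2:3]=[S:9].c1cncc([S:5][OH:6])c1`, the sulfinyl sulfur S5 carries three groups: the oxygen O6, a pyridine ring joined through a carbon one ring atom removed from the ring nitrogen, and the sulfur S9, which bears the methyl carbon C3. As drawn, from left to right, this step is a syn elimination of a thiosulfinate over five centres, giving a thiocarbonyl compound and a sulfenic acid.

The five centres are H3, C3, S9, S5 and O6. S5 is drawn as a stereocentre in the reactant, with a defined configuration. H3 is one of the three hydrogens of the methyl group, and it passes from C3 to O6: the C3-H3 bond breaks and the O6-H3 bond forms. The S5-S9 bond breaks, which separates the molecule into two products. C3 and S9 end up in thioformaldehyde, `[CH2:3]=[S:9]`, where C3-S9 rises to a double bond and C3 carries two hydrogens. S5 ends up in the sulfenic acid `[OH:6][S:5]c1cccnc1`, where it has two neighbours, the ring carbon and O6, each joined by a single bond, and O6 carries the former H3. S5 bears no stereo mark in that product.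

The zero of every barrier is the reactant at its lowest located minimum; no structure was relaxed in a solvent model: each such model acts on the gas-phase geometries as they are; barriers are told in electronic energy, at B3LYP-D3(BJ)/def2-SVP. For this step the calculation gives a barrier of 18.0 kcal/mol in the gas phase and of 19.0 kcal/mol in a conductor-like polarizable continuum model of acetonitrile, a shift of +1.0 kcal/mol with the change of medium. Looking at all 89 counted steps of this class, eight of ten shifts lie from +0.1 kcal/mol to +1.5 kcal/mol, around a median of +0.9 kcal/mol; this step belongs to those counted and lies within that span. Where a further step of this class comes in, to get the barrier in the conductor-like model of acetonitrile, add 0.9 kcal/mol to the one in the gas phase, the margin being 0.8 kcal/mol, the span's greatest distance from the median; the margin tells how well the one medium's barrier can stand in for the other's, nothing on the continuum model's accuracy; at 0.8 kcal/mol the margin is over half of the median's 0.9 kcal/mol: the rule says which way the barrier shifts rather than how far. Carried out on this step, the rule gives 18.0 kcal/mol plus 0.9 kcal/mol, that is 18.9 kcal/mol; the barrier computed in the conductor-like model of acetonitrile is 19.0 kcal/mol; the gap, 0.1 kcal/mol, lies inside the margin; with nothing added the gap would be 1.0 kcal/mol. The def2-SVP basis is too small for the bonds of oxidised sulfur. B3LYP-D3(BJ)/def2-SVP puts this step's gas-phase barrier too low: on the same geometries ωB97M-V/def2-TZVP gives 29.8 kcal/mol.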